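The bonds to be made and broken in `C=CC(=O)[C@@H]1C[C@H:3]2[N:8]=[N:1][C@@H:9]1[CH:7]=[N:2]2>>C=CC(=O)[C@@H]1C[CH:3]=[N:2][CH:7]=[CH:9]1.[N:1]#[N:8]` can be read off the labels: C9-N1 and N8-C3 break, and no bond between new partners forms. The reactant is a bicycle with bridgeheads C3 and C9. Three bridges of two atoms each link these bridgeheads: N8 and N1; N2 and C7; and the methylene carbon with the ring carbon that carries the side chain, a carbonyl group ending in a terminal alkene. With C9-N1 and N8-C3 broken, N1 and N8 leave as dinitrogen, and the double bond drawn between them becomes a triple bond. In the same step C9-C7 rises to a double bond, C3-N2 rises to a double bond, and N2-C7 drops to a single bond. What remains is a six-membered ring holding C3, N2, C7, C9, the methylene carbon and the carbon with the side chain. As drawn, from left to right, this step is a retro-Diels-Alder loss of dinitrogen from the bicyclic adduct of an azine and an alkene.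

The saddle point of this step and the minima on both sides were optimised at B3LYP-D3(BJ)/def2-SVP. Every other level named below is a single point on those geometries. How high is the barrier? How far does that number differ from one level to another? What reaction energy belongs to the step at each level? Energies are given in electronic energy at B3LYP-D3(BJ)/def2-SVP in the gas phase, unless something else is named, and a barrier is counted from the reactant at its lowest located minimum.

Five other levels stand beside the geometry's own. With the basis set kept, in electronic energy in the gas phase, the change from B3LYP-D3(BJ)/def2-SVP to B3LYP/def2-SVP//B3LYP-D3(BJ)/def2-SVP moves the barrier, counted from the reactant at its lowest located minimum, by 0.4 kcal/mol, which counts as about the same. With the functional kept and the basis set changed, in electronic energy in the gas phase, the change from B3LYP-D3(BJ)/def2-SVP to B3LYP-D3(BJ)/def2-TZVP//B3LYP-D3(BJ)/def2-SVP moves the barrier, counted from the reactant at its lowest located minimum, by 1.0 kcal/mol, which counts as about the same. With functional and basis set both changed, in electronic energy in the gas phase, the change from B3LYP-D3(BJ)/def2-SVP to M06-2X/6-311+G(d,p)//B3LYP-D3(BJ)/def2-SVP raises the barrier, counted from the reactant at its lowest located minimum, by 3.1 kcal/mol. With the basis set kept and another functional in place, in electronic energy in the gas phase, the change from B3LYP-D3(BJ)/def2-SVP to PBE0-D3(BJ)/def2-SVP//B3LYP-D3(BJ)/def2-SVP raises the barrier, counted from the reactant at its lowest located minimum, by 3.6 kcal/mol. With functional and basis set both changed again, in electronic energy in the gas phase, the change from B3LYP-D3(BJ)/def2-SVP to ωB97M-V/def2-TZVP//B3LYP-D3(BJ)/def2-SVP raises the barrier, counted from the reactant at its lowest located minimum, by 4.1 kcal/mol.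

The barriers themselves come next, with the geometry's own level at the head of the list. Keeping the structures of the saddle point and of the minima on both sides as B3LYP-D3(BJ)/def2-SVP gave them, the barrier in electronic energy above the reactant at its lowest located minimum in the gas phase is 7.5 kcal/mol at B3LYP-D3(BJ)/def2-SVP, 7.1 kcal/mol at B3LYP/def2-SVP, 6.5 kcal/mol at B3LYP-D3(BJ)/def2-TZVP, 10.6 kcal/mol at M06-2X/6-311+G(d,p), 11.1 kcal/mol at PBE0-D3(BJ)/def2-SVP and 11.6 kcal/mol at ωB97M-V/def2-TZVP.

The other end of the step remains: what reaction energy belongs to each level, taken in the same order? The step carries a -30.5 kcal/mol reaction energy in electronic energy between the separate, relaxed molecules of the two sides at B3LYP-D3(BJ)/def2-SVP in the gas phase. Next comes a -35.3 kcal/mol reaction energy in electronic energy between the separate, relaxed molecules of the two sides at B3LYP/def2-SVP//B3LYP-D3(BJ)/def2-SVP in the gas phase. Then comes a -35.9 kcal/mol reaction energy in electronic energy between the separate, relaxed molecules of the two sides at B3LYP-D3(BJ)/def2-TZVP//B3LYP-D3(BJ)/def2-SVP in the gas phase. The fourth entry is a -33.5 kcal/mol reaction energy in electronic energy between the separate, relaxed molecules of the two sides at M06-2X/6-311+G(d,p)//B3LYP-D3(BJ)/def2-SVP in the gas phase. The fifth entry is a -22.3 kcal/mol reaction energy in electronic energy between the separate, relaxed molecules of the two sides at PBE0-D3(BJ)/def2-SVP//B3LYP-D3(BJ)/def2-SVP in the gas phase. The sixth and last entry is a -33.2 kcal/mol reaction energy in electronic energy between the separate, relaxed molecules of the two sides at ωB97M-V/def2-TZVP//B3LYP-D3(BJ)/def2-SVP in the gas phase.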